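What barrier does the calculation give for the step `C1CC1[NH2+:4][BH3-:3].C/[CH:6]=[N:1]/C>>C1CC1[NH:4][BH2:3].C[CH2:6][NH:1]C`, and what allowance belongs to a next step of its class? In `[BH3-:3][NH2+:4]C1CC1`, N4 bears a cyclopropyl ring and H4 beside its bond to B3, and it carries a formal positive charge; B3 bears H3 and two other hydrogens, and it carries a formal negative charge. In the imine `C/[CH:6]=[N:1]/C`, N1 bears a methyl group and is double-bonded to C6, which bears a methyl group and one hydrogen. The step drawn here, read from left to right, is a transfer of two hydrogens from an amine borane to an imine. Two bonds break: H4-N4 and B3-H3. The new bonds are H4-N1 and H3-C6, and C6-N1 drops to a single bond. The products are the amine `CCNC` and `[BH2:3][NH:4]C1CC1`, in which N4 and B3 are neutral as drawn. Electronic energies in the gas phase, barriers from the separated molecules; both levels on geometries from B3LYP-D3(BJ)/def2-SVP. At B3LYP-D3(BJ)/def2-SVP this step's barrier is 7.4 kcal/mol, at ωB97M-V/def2-TZVP 14.9 kcal/mol: a move by +7.5 kcal/mol. In its class, 73 steps computed alike, the same change comes to +7.3 kcal/mol in the median and to between +6.9 kcal/mol and +8.7 kcal/mol in eight of ten: this step lies inside that span. Take the barrier at B3LYP-D3(BJ)/def2-SVP of a next step computed alike and add the median of its class; the barrier at ωB97M-V/def2-TZVP should lie within 1.4 kcal/mol of that: of the steps counted, eight of ten or more bear that out. If nothing is added, this step's barrier at B3LYP-D3(BJ)/def2-SVP is 7.5 kcal/mol off the one at ωB97M-V/def2-TZVP; once the median is added the distance is 0.2 kcal/mol (the sum: 14.7 kcal/mol): within the allowance. This step is one of the 73 steps counted.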